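Student: What happens along the path when this azide adds to this alkene?

Tutor: Let us begin with the drawing: `CC[N:9]=[N+:3]=[N-:5].N#C[C:7](C#N)=[CH2:1]>>CC[N:9]1[N:3]=[N:5][CH2:1][C:7]1(C#N)C#N`. The step drawn here, read from left to right, is a 1,3-dipolar cycloaddition of an azide to an alkene.

Now read the groups off the left side. In the azide, N9 carries the ethyl group and stands at one end of a chain of three nitrogens. N3 sits in the middle of that chain with a formal positive charge, and N5 sits at the other end with a formal negative charge and carries no group at all. In the alkene, C7 carries both cyano groups, while C1 is a methylene end with two hydrogens. C1 and C7 are joined by the double bond, so one partner brings a chain of three atoms and the other a pair.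

Next compare the two sides of the arrow. N9 and C7 are unconnected on the left and bonded on the right, and the same goes for N5 and C1. Two bonds form, N9-C7 and N5-C1. So the nitrogen with the ethyl group meets the carbon with the cyano groups, and the bare terminal nitrogen meets the methylene end. On the right, C7-C1 drops to a single bond, and N9-N3 drops to a single bond as well. The product holds a ring of five atoms: N9, N3, N5, C1 and C7. The ethyl group stays on N9 and the two cyano groups stay on C7, and the product is drawn with no formal charges.

Now to the calculation, with two conventions for all that comes. Unless the sentence names something else, read every energy as electronic energy at B3LYP-D3(BJ)/def2-SVP in the gas phase and every barrier as measured from the complex of the two partners. Likewise, charges are IAO charges and bond orders are Wiberg bond orders in the IAO basis.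

Look at N9-C7 and N5-C1 in the computed path: 24% of the way along the stretch of the path in which the bonds change, the electronic energy at B3LYP-D3(BJ)/def2-SVP in the gas phase lies 12.0 kcal/mol above the complex of the two partners; N9-C7 measures 2.44 Å (bond order 0.11), N5-C1 measures 2.19 Å (0.21).

Where does the transition state lie? The transition state lies at 46% of the stretch of the path in which the bonds change.

How high is that point? The calculation finds a 17.2 kcal/mol barrier at B3LYP-D3(BJ)/def2-SVP in the gas phase, in electronic energy, above the complex of the two partners. Beside it stands a 20.9 kcal/mol barrier at ωB97M-V/def2-TZVP//B3LYP-D3(BJ)/def2-SVP in the gas phase, in electronic energy, above the complex of the two partners.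

Is that transition state early or late? Early or late is judged here by the bond orders: on average the two forming bonds have come 39% of their way at the transition state (early under 40%, late over 60%), which makes it early; the place on the way, in per cent of the stretch, is a second measure. The path has a single stage.

Turn once more to N9-C7 and N5-C1: 97% of the way along the stretch of the path in which the bonds change, the electronic energy at B3LYP-D3(BJ)/def2-SVP in the gas phase lies 4.2 kcal/mol below the complex of the two partners; N9-C7 measures 1.63 Å (bond order 0.83), N5-C1 measures 1.49 Å (0.98).

From the point at 97% of that stretch the energy has 7.8 kcal/mol yet to fall to the minimum at the product end of the path. For the step as drawn, the calculation gives a -12.0 kcal/mol reaction energy at B3LYP-D3(BJ)/def2-SVP in the gas phase, in electronic energy, between the minima at the two ends of the path.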